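Which bonds does the step `CC(=O)c1ccc(/[N:1]=[CH:9]/[C:8](C(F)(F)F)=[N+:4]=[N-:2])cc1>>CC(=O)c1ccc(-[n:1]2[cH:9][c:8](C(F)(F)F)[n:4][n:2]2)cc1` change, and what barrier does the calculation assign to it? N1 carries a phenyl ring, and that ring bears an acetyl group at the position para to N1. N1 is joined by a double bond to C9, a carbon with one hydrogen, and C9 is joined by a single bond to C8. C8 carries a trifluoromethyl group and the diazo group: it is double-bonded to N4, and N4 is double-bonded to the terminal N2. N4 bears a formal positive charge and N2 a formal negative charge. As drawn, from left to right, this step is a ring closure of an alpha-diazoimine to a 1,2,3-triazole. The open chain of the reactant runs N1, C9, C8, N4, N2, five atoms from the imine nitrogen to the diazo end. The two ends of that chain are the atoms that meet: N1-N2 forms, and it is the one bond drawn as new. The new five-membered ring holds N1, C9, C8, N4 and N2, and the product is neutral at every atom as drawn. N1 now bears the phenyl ring and two ring neighbours, C9 its hydrogen, and C8 the trifluoromethyl group. N1-C9, a double bond in the reactant, and C9-C8, a single bond in the reactant, are both drawn as ring bonds of the triazole, and so are C8-N4 and N4-N2, each a double bond in the reactant. Electronic energies in the gas phase, barriers from the minimum at the reactant end of the path; both levels on geometries from B3LYP-D3(BJ)/def2-SVP. From B3LYP-D3(BJ)/def2-SVP to ωB97M-V/def2-TZVP this step's barrier goes from 6.0 kcal/mol to 8.5 kcal/mol: by +2.5 kcal/mol. In its class the 39 steps computed alike have a median move of +2.3 kcal/mol; eight of ten moves range from +2.0 kcal/mol to +2.3 kcal/mol: this step lies over the upper end of that span. For a next step of this class computed alike, add the class's median to its barrier at B3LYP-D3(BJ)/def2-SVP and allow 0.3 kcal/mol either way for the barrier at ωB97M-V/def2-TZVP: in the class itself that held for eight of ten or more of the steps. By themselves this step's two barriers differ by 2.5 kcal/mol; after the median is added the sum, 8.3 kcal/mol, stands 0.2 kcal/mol away, within the allowance; the allowance is the greater distance from the median to an end of the span, so a step past the end nearer the median may still lie within it. None of the 39 steps counted is this step.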